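What can be trusted before any number arrives? Only the drawing. The acetyl member is `CC(=O)[C:4](C)=[N+:5]=[N-:6].c1coc([C:2]#[CH:7])n1>>CC(=O)[C@@:4]1(C)[N:5]=[N:6][C:2](c2ncco2)=[CH:7]1`: the diazo carbon C4 carries a methyl group and an acetyl group, the alkyne carbon C2 carries the oxazole ring, and C7 carries a hydrogen. The phenyl member is `C[C:4](c1ccccc1)=[N+:5]=[N-:6].c1coc([C:2]#[CH:7])n1>>C[C@@:4]1(c2ccccc2)[N:5]=[N:6][C:2](c2ncco2)=[CH:7]1`, with the same alkyne and the same methyl group on C4, and a phenyl ring in the place of the acetyl group. The one change sits on C4, an atom that gains a bond. Two bonds form, C4-C7 and N6-C2, and a ring of five atoms closes.

What should that change do to the barrier? The forecaster reasoned that the new bonds would be made mainly by the diazo carbon donating into the alkyne. It reasoned that the barrier would depend chiefly on how rich and how available C4 was. The forecaster expected the acetyl carbonyl to pull density away from C4 and to leave a poorer donor. It judged that the phenyl ring would be a much weaker acceptor that would leave C4 nucleophilic. The forecaster expected the phenyl member to have the lower barrier, and it guessed a size for the gap.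

Energies are given in electronic energy at ωB97M-V/def2-TZVP//B3LYP-D3(BJ)/def2-SVP in the gas phase and a barrier is counted from the separated molecules, unless something else is named. The barrier in electronic energy above the separated molecules at ωB97M-V/def2-TZVP//B3LYP-D3(BJ)/def2-SVP in the gas phase of the acetyl member lies 2.2 kcal/mol above that of the phenyl member. The blind forecast that the phenyl member would have the lower barrier holds: the barrier in electronic energy above the separated molecules at ωB97M-V/def2-TZVP//B3LYP-D3(BJ)/def2-SVP in the gas phase for the phenyl member, 12.2 kcal/mol, is lower than that for the acetyl member, 14.4 kcal/mol. On the size of that gap, the blind forecast of 4.0 kcal/mol for the gap by which the phenyl member would lie below the other, both barriers taken in electronic energy above the separated molecules at ωB97M-V/def2-TZVP//B3LYP-D3(BJ)/def2-SVP in the gas phase, came out 1.8 kcal/mol too large, which counts as a hit.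

A barrier alone says nothing about the atoms, so what has to be known next is where they stand at each saddle point. The bond to ask about next is C4-C7, on the carbon that carries the change. The acetyl member shows C4-C7 at 2.16 Å and N6-C2 at 2.35 Å at the transition state of the acetyl member, and the phenyl member shows C4-C7 at 2.16 Å and N6-C2 at 2.40 Å at the transition state of the phenyl member.

Distances are one measure, but how far has each bond come? Bond orders are Wiberg bond orders in the IAO basis, at B3LYP-D3(BJ)/def2-SVP, and the two members are about the same in the C4-C7 distance, the share of its change in bond order that C4-C7 has made and the share of its change in bond order that N6-C2 has made, all at the transition state.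

That leaves N6-C2, at the other end of the diazo unit. N6-C2 at the transition state of the phenyl member, 2.40 Å, is longer than that bond at the transition state of the acetyl member, 2.35 Å.

Where on the path do these saddle points stand? The transition state is early in both members.

And where does the step end? The reaction energy in electronic energy between the separate, relaxed molecules of the two sides at ωB97M-V/def2-TZVP//B3LYP-D3(BJ)/def2-SVP in the gas phase for the acetyl member, -52.3 kcal/mol, is higher than that for the phenyl member, -56.0 kcal/mol.

One doubt remains: does the order of the two barriers hang on the method used for the energies? The barrier in electronic energy above the separated molecules at B3LYP-D3(BJ)/def2-SVP in the gas phase for the acetyl member, 11.6 kcal/mol, is higher than that for the phenyl member, 9.6 kcal/mol.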